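`C=[C:7]([CH:4]=[O:5])[CH2:8]N.[H][H]`

Six atoms make up the ring in which the bonds change. Going round it, each atom meets the next by a bond that is present or a bond that changes: C7 to C8, C8 to C4, C4 to O5, O5 to Ha, Ha to Hb, Hb to C7. The reaction as drawn is `C=[C:7]([CH:4]=[O:5])[CH2:8]N.[H][H]>>C=[CH:7][CH:4]([OH:5])[CH2:8]N`. In `C=[C:7]([CH:4]=[O:5])[CH2:8]N`, C7 is an alkene carbon that carries a methylene end, the carbonyl carbon C4 and C8. C8 bears the amino group, and O5 is the carbonyl oxygen. The partner `[H][H]` brings Ha and Hb, joined only to each other. In the drawn product `C=[CH:7][CH:4]([OH:5])[CH2:8]N`, Hb stands on C7, Ha stands on O5, and C8 is attached to C4. The nitrogen of the amino group stays bonded to C8 on both sides.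

Reading the two sides against each other, three bonds form: C7-Hb, O5-Ha and C4-C8. Two bonds break: Ha-Hb and C8-C7. C4-O5 drops to a single bond. C8 thus passes from C7 to C4, and the two hydrogens part, Hb going to C7 and Ha to O5.

Throughout, energies are given in electronic energy at B3LYP-D3(BJ)/def2-SVP in the gas phase, unless something else is named, and a barrier is counted from the complex of the two partners. Also, by bond order is meant the Wiberg bond order in the IAO basis. The bond to look at is C8-C7, with C4-C8 beside it. 25% into the stretch of the path in which the bonds change, the electronic energy at B3LYP-D3(BJ)/def2-SVP in the gas phase stands at 56.9 kcal/mol above the complex of the two partners; C7-Hb is 3.18 Å long (bond order 0.00), O5-Ha is 2.34 Å long (0.01), C4-C8 is 2.32 Å long (0.12), Ha-Hb is 0.77 Å long (0.98), C8-C7 is 2.13 Å long (0.50).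

Do the bonds change together or one after the other? Along the path C4-C8 lags behind C8-C7, and along the path C4-C8 changes before Ha-Hb. In figures, C8-C7 reaches half of its change at 25% of the stretch of the path in which the bonds change, and C4-C8 reaches half of its change at 69% of that stretch. For the three bonds to hydrogen, along the path Ha-Hb and C7-Hb change together, and along the path Ha-Hb and O5-Ha change together.

Where does the transition state lie? The transition state comes at 78% of the stretch of the path in which the bonds change. The several forming and breaking bonds have made 40% of their change in bond order at the transition state, on average: by that measure (under 40% early, over 60% late) it is central; where it lies on the way, in per cent of the stretch, is another measure. And how far along is C7-Hb at that point? At the transition state, C7-Hb is less advanced than C4-C8, and at the transition state, C8-C7 is further along than C7-Hb. For the climb to this saddle point, the calculation gives a barrier in electronic energy above the complex of the two partners at B3LYP-D3(BJ)/def2-SVP in the gas phase that comes to 86.4 kcal/mol. Beside it stands a barrier in electronic energy above the complex of the two partners at ωB97M-V/def2-TZVP//B3LYP-D3(BJ)/def2-SVP in the gas phase that comes to 90.1 kcal/mol. The path has a single stage.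

The atoms to look at now are Ha, Hb and C8. 99% into the stretch of the path in which the bonds change, the electronic energy at B3LYP-D3(BJ)/def2-SVP in the gas phase stands at 22.4 kcal/mol above the complex of the two partners; C7-Hb is 1.36 Å long (bond order 0.86), O5-Ha is 1.00 Å long (0.81), C4-C8 is 1.63 Å long (0.91), Ha-Hb is 1.46 Å long (0.05), C8-C7 is 2.41 Å long (0.01). Here, at 99% of that stretch the path is not yet at its end: the energy there lies 36.6 kcal/mol above the minimum at the product end of the path. The path closes with a reaction energy of -14.2 kcal/mol in electronic energy between the minima at the two ends of the path at B3LYP-D3(BJ)/def2-SVP in the gas phase.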